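Question: in the cleavage drawn below, which oxygen atom of the trioxolane ring shows the greatest change toward negative charge on the way to the transition state, the middle one of the chain of three oxygens or one of its neighbours?

`C[Se][C@@H:9]1[O:6][O:3][O:4][CH2:7]1>>[O:4]=[CH2:7].C[Se]/[CH:9]=[O+:6]\[O-:3]`

Answer. The reactant is a five-membered ring of two carbons and three oxygens in a row, and one ring carbon bears a methylseleno group. Two ring bonds break, C9-C7 and O3-O4. The fragments are formaldehyde and a carbonyl oxide that keeps the selenium substituent. In the calculation, at the product end of the path the product molecules lie side by side in one complex.

Reactant end of the path, transition state, product end: in that order, the labelled atoms' IAO charges, at B3LYP-D3(BJ)/def2-SVP, in e: C9 -0.04, -0.05, -0.01; O6 -0.19, 0.00, 0.01; O3 -0.04, -0.21, -0.46; O4 -0.19, -0.34, -0.40; C7 -0.05, 0.01, 0.15. O3 is the middle oxygen of the chain of three, and on the way to the transition state O3 has become more negative by 0.17 e: the largest such shift among the labelled atoms. O6 is the ring oxygen bonded to the carbon that bears the methylseleno group, and it is drawn with the formal positive charge in the carbonyl oxide; the largest shift toward positive charge among the labelled atoms on the way to the transition state is O6's: 0.19 e. O6 is an end of neither breaking bond, and it sits next to O3-O4, joined directly to O3. About half of the shift in charge on the labelled atoms is done by the transition state.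

Once more in the order reactant end of the path, transition state, product end, the bonds that change have these Wiberg orders (IAO basis, at B3LYP-D3(BJ)/def2-SVP): C9-C7 0.97, 0.56, 0.00; O3-O4 0.98, 0.37, 0.03; C9-O6 0.98, 1.14, 1.45; O4-C7 0.97, 1.45, 1.91. O3-O4 links the middle oxygen to the oxygen on the methylene carbon, while C9-C7 links the two ring carbons; of the bonds that form or break, O3-O4, which breaks, has come furthest at the transition state, 65% of its change in bond order, and C9-C7, which breaks, least, 42%. A synchronicity of 1 would mean that the bonds that form or break (C9-C7 and O3-O4) have all gone through the same share of their change in bond order at the transition state; it is 0.79, and the bonds that only change their order are not counted in it. For the opening of the trioxolane ring the computed cost is a barrier of 28.7 kcal/mol in electronic energy above the reactant at its lowest located minimum at ωB97M-V/def2-TZVP//B3LYP-D3(BJ)/def2-SVP in the gas phase. ωB97M-V/def2-TZVP puts the barriers of this class too high, and here B3LYP-D3(BJ)/def2-SVP happens to be the better guide: in the gas phase it gives this step an electronic barrier of 19.2 kcal/mol above the reactant at its lowest located minimum.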